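`CCC[C:7]#[N+:9][S-:3].NC(=O)[CH:5]=[CH2:4]`

Let us put the bonds on the board. C7-C4 forms and S3-C5 forms, and these are the two new bonds. C4-C5 drops to a single bond. C7-N9 is drawn triple in `CCC[C:7]#[N+:9][S-:3]` and double in the product. Both reactions start from that same molecule, and each ends in a five-membered ring.

What we vary is the group on C5. In `[CH2:4]=[CH:5]C(N)=O` it is the carbamoyl group, and in `[CH2:4]=[CH:5]C1CC1` it is the cyclopropyl group. C5 is itself a reacting atom: S3-C5 forms right there, at the carbon bearing the group, and C4, the methylene end, stands next to it.

Some questions for the board. How high is the barrier in each member? How long is S3-C5 at each transition state, and how long is C7-C4, one atom away from the group? What charge sits on S3, C5 and C4? Where does each step end?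

Energies come in now, and one convention covers them: barriers are counted from the separated molecules; unless something else is named they are given in electronic energy, in the gas phase, at ωB97M-V/def2-TZVP//B3LYP-D3(BJ)/def2-SVP. In the calculation, from the cyclopropyl member to the carbamoyl member the barrier in electronic energy above the separated molecules at ωB97M-V/def2-TZVP//B3LYP-D3(BJ)/def2-SVP in the gas phase goes down by 5.0 kcal/mol, from 9.7 kcal/mol to 4.7 kcal/mol.

Now we look at the two transition states, and we need a convention for the charges as well: the bond orders are of Wiberg's kind, in the IAO basis and the charges are IAO charges, at B3LYP-D3(BJ)/def2-SVP. The transition state is early in both members.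

C5 bears the group. The bond to ask about is S3-C5. In the optimised structures, S3-C5 at the transition state of the carbamoyl member, 2.81 Å, is shorter than that bond at the transition state of the cyclopropyl member, 2.90 Å. Then comes C7-C4, the new bond at the neighbouring carbon, and with it C7 itself: the two members are about the same in the C7-C4 distance and the charge on C7, all at the transition state.

Where does each step end? Both close the ring. For the whole step, the reaction energy in electronic energy between the separate, relaxed molecules of the two sides at ωB97M-V/def2-TZVP//B3LYP-D3(BJ)/def2-SVP in the gas phase for the carbamoyl member, -52.2 kcal/mol, is lower than that for the cyclopropyl member, -50.3 kcal/mol. One of us asks for the barriers at the level of the geometries. The barrier in electronic energy above the separated molecules at B3LYP-D3(BJ)/def2-SVP in the gas phase for the cyclopropyl member, 4.2 kcal/mol, is higher than that for the carbamoyl member, -1.3 kcal/mol.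

Back at the transition states, we write up the charges, taking S3 and C5 as the two ends of one new bond. At the sulfur end, the charge on S3 at the transition state of the carbamoyl member, 0.00 e, is more positive than that at the transition state of the cyclopropyl member, -0.06 e. At the carbon that bears the group, the charge on C5 at the transition state of the carbamoyl member, -0.19 e, is more negative than that at the transition state of the cyclopropyl member, -0.10 e. That leaves the methylene end, C4, on the other new bond. Here the charge on C4 at the transition state of the carbamoyl member, -0.28 e, is more positive than that at the transition state of the cyclopropyl member, -0.32 e. Which charge on C4 goes with the lower barrier in this pair?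

In this pair the lower barrier in electronic energy above the separated molecules at ωB97M-V/def2-TZVP//B3LYP-D3(BJ)/def2-SVP in the gas phase goes with the less negative charge on C4 at the transition state.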